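Look at what you are given, and at the groups on the reacting atoms: `O=[C:1]1[CH2:6][C@@:5](c2cccnc2)(C(F)(F)F)[O:3]1>>O=[C:1]=[O:3].FC(F)(F)[C:5](c1cccnc1)=[CH2:6]`. As drawn, from left to right, this step is a loss of carbon dioxide from a beta-lactone ([2+2] cycloreversion to an alkene). What are you looking at on the left? A lactone with a four-membered ring. You can read that ring off the labels: C1 is the carbonyl carbon, O3 is the ring oxygen, C5 is the carbon bonded to that oxygen, and C6 is a methylene carbon with two hydrogens, bonded to both C1 and C5. What sits on C5? Two groups outside the ring: a trifluoromethyl group and a pyridine ring, bonded through the carbon meta to its nitrogen. C5 is a stereocentre as drawn and carries no hydrogen. C1 bears nothing beyond its two ring bonds and the carbonyl oxygen. Which bonds have to change? C6-C1 breaks and C5-O3 breaks. O3-C1 rises to a double bond, and C6-C5 rises to a double bond. What stands on the right? Two molecules: carbon dioxide, built from C1, O3 and the carbonyl oxygen, and an alkene, whose double bond joins the methylene end C6 to C5. The alkene has no stereocentre. A barrier is counted from the reactant at its lowest located minimum; nothing was optimised in a solvent model: the gas-phase geometries are kept, and the energy in such a model is computed on them as they are; barriers are told in electronic energy, at B3LYP-D3(BJ)/def2-SVP. This step's barrier is 38.2 kcal/mol in the gas phase and 37.4 kcal/mol in a conductor-like polarizable continuum model of toluene, and the shift is -0.8 kcal/mol. With 172 steps of this class counted, the shift of the barrier has -2.1 kcal/mol as its median and -3.5 kcal/mol to -0.3 kcal/mol as the span of eight in ten; this step belongs to those counted and lies within that span. When a further step of the class is taken up, take 2.1 kcal/mol off the value in the gas phase, and the result estimates that step's barrier in the conductor-like model of toluene; the margin on that is 1.8 kcal/mol (so far does the span reach from its median); the margin is on the shift alone, not on how true the continuum model is; the margin of this class is larger than half of its median shift (1.8 kcal/mol against 2.1 kcal/mol): in eight of ten counted steps the barrier shifts the same way, by -3.5 kcal/mol at one end and -0.3 kcal/mol at the other. On the present step 38.2 kcal/mol less 2.1 kcal/mol comes out at 36.1 kcal/mol; the barrier computed in the conductor-like model of toluene is 37.4 kcal/mol, and that leaves 1.3 kcal/mol, inside the margin; had nothing been taken off, only 0.8 kcal/mol would lie between the two: this step is served better without the rule.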